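`C[CH2:1][NH:3][CH3:4]`

Five atoms make up the ring in which the bonds change at the saddle point: C1, N3, C4 and the two hydrogens H4 and H1. The starting amine is `C[CH2:1][NH:3][CH3:4]`, with nitrogen N3 sitting between the two carbons C1 and C4. C1 carries H1 and a methyl group, and C4 is the carbon of the methyl group on nitrogen and carries H4.

The drawn structures say what has to happen. C1-H1 breaks. C4-H4 breaks. H1-H4 forms, and the two hydrogens leave as `[H][H]`. What stays behind is `C[CH-:1][NH+:3]=[CH2:4]`, drawn with a negative formal charge on C1, a positive one on N3 and a double bond from N3 to C4. The whole step reads `C[CH2:1][NH:3][CH3:4]>>C[CH-:1][NH+:3]=[CH2:4].[H][H]`.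

A chemist reading this wants one number to begin with: how high is the climb to that saddle point? A second question comes right along: how much does the answer move when the same structures are given to another functional and another basis set?

Some bookkeeping comes ahead of any energy: the level is B3LYP-D3(BJ)/def2-SVP in the gas phase and the energies are given in electronic energy, unless something else is named; a barrier is counted from the minimum at the reactant end of the path.

For the climb itself, the calculation gives a barrier of 66.2 kcal/mol in electronic energy above the minimum at the reactant end of the path at B3LYP-D3(BJ)/def2-SVP in the gas phase.

What do the other levels make of the same step? According to the calculation, with the saddle point and the minima on both sides kept as optimised at B3LYP-D3(BJ)/def2-SVP, the barrier in electronic energy above the minimum at the reactant end of the path in the gas phase comes to 68.2 kcal/mol at B3LYP/def2-SVP, 73.3 kcal/mol at M06-2X/def2-TZVP, 73.2 kcal/mol at ωB97M-V/def2-TZVP and 66.2 kcal/mol at B3LYP-D3(BJ)/def2-SVP.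

Next comes the energy change between the two ends of the path. The calculation gives a reaction energy of 54.6 kcal/mol in electronic energy between the minima at the two ends of the path at B3LYP-D3(BJ)/def2-SVP in the gas phase. The plain functional yields a reaction energy of 54.9 kcal/mol in electronic energy between the minima at the two ends of the path at B3LYP/def2-SVP//B3LYP-D3(BJ)/def2-SVP in the gas phase. The next level on the same structures gives a reaction energy of 57.6 kcal/mol in electronic energy between the minima at the two ends of the path at M06-2X/def2-TZVP//B3LYP-D3(BJ)/def2-SVP in the gas phase. The remaining level gives a reaction energy of 60.0 kcal/mol in electronic energy between the minima at the two ends of the path at ωB97M-V/def2-TZVP//B3LYP-D3(BJ)/def2-SVP in the gas phase.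

Now the shifts in the barrier, in the same order of levels. On the dispersion term, the calculation finds that at B3LYP-D3(BJ)/def2-SVP, in electronic energy, the D3(BJ) dispersion term lowers the barrier, counted from the minimum at the reactant end of the path, by 2.0 kcal/mol. For the next functional, going from B3LYP-D3(BJ)/def2-SVP to M06-2X/def2-TZVP//B3LYP-D3(BJ)/def2-SVP, in electronic energy in the gas phase, raises the barrier, counted from the minimum at the reactant end of the path, by 7.1 kcal/mol. For the remaining one, going from B3LYP-D3(BJ)/def2-SVP to ωB97M-V/def2-TZVP//B3LYP-D3(BJ)/def2-SVP, in electronic energy in the gas phase, raises the barrier, counted from the minimum at the reactant end of the path, by 7.0 kcal/mol.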